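Look at what sits on the reacting atoms in `C/[CH:2]=[CH:7]/[CH2:6][O:5]/[CH:1]=[CH:4]/c1ccc(C#N)cc1>>C[C@H:2]([CH:7]=[CH2:6])[C@H:4](c1ccc(C#N)cc1)[CH:1]=[O:5]`. C2 carries a methyl group, and C4 carries a benzene ring with a cyano group opposite its point of attachment. C6 is a methylene carbon next to O5, and C1 is the alkene carbon on the other side of O5. Going from left to right, C4-C2 forms and O5-C6 breaks. C1-O5 rises to a double bond, as does C6-C7, which leaves an aldehyde at C1 and a terminal alkene. C4-C1 and C7-C2 each drop to a single bond.

The step drawn here, read from left to right, is a Claisen-type [3,3]-sigmatropic rearrangement of an allyl vinyl or allyl aryl ether, sulfide or amine.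

In the calculation, the six reacting atoms form a ring at the saddle point, lying roughly as in the chair form of cyclohexane.

The forecaster reasoned that the ring on C4 would steady the reactant through conjugation with the vinyl ether. It reasoned that the same ring, with its cyano group, would also steady the partial radical character at C4 in the transition state. The two effects should roughly cancel. The methyl group on C2 should nudge the barrier up slightly.

For the overall energy change, the forecaster reasoned that the new carbonyl double bond and carbon-carbon single bond would outweigh the carbon-oxygen single bond and carbon-carbon double bond that are lost. It expected the product to give up the conjugation between the ring and the enol ether double bond. It also expected the terminal vinyl group to count against the product. Those losses should trim the energy released, and the step should still run downhill.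

How high is the climb, then? Unless something else is named, barriers are counted from the reactant at its lowest located minimum and given in electronic energy, in the gas phase, at ωB97M-V/def2-TZVP//B3LYP-D3(BJ)/def2-SVP. The calculation finds a barrier that comes to 31.0 kcal/mol above the reactant at its lowest located minimum, in electronic energy at ωB97M-V/def2-TZVP//B3LYP-D3(BJ)/def2-SVP in the gas phase. The blind forecast of 27.0 kcal/mol for the barrier in electronic energy above the reactant at its lowest located minimum at ωB97M-V/def2-TZVP//B3LYP-D3(BJ)/def2-SVP in the gas phase came out 4.0 kcal/mol too low.

The next question is how much of that height depends on the method. With the saddle point and the minima on both sides kept as optimised at B3LYP-D3(BJ)/def2-SVP, the barrier in electronic energy above the reactant at its lowest located minimum in the gas phase comes to 24.8 kcal/mol at B3LYP-D3(BJ)/def2-SVP, 32.3 kcal/mol at M06-2X/6-31G(d), 29.3 kcal/mol at ωB97X-D/6-311+G(d,p) and 31.0 kcal/mol at ωB97M-V/def2-TZVP. Set against the geometry's own numbers, in electronic energy in the gas phase, the change from B3LYP-D3(BJ)/def2-SVP to M06-2X/6-31G(d)//B3LYP-D3(BJ)/def2-SVP raises the barrier, counted from the reactant at its lowest located minimum, by 7.5 kcal/mol. Next, in electronic energy in the gas phase, the change from B3LYP-D3(BJ)/def2-SVP to ωB97X-D/6-311+G(d,p)//B3LYP-D3(BJ)/def2-SVP raises the barrier, counted from the reactant at its lowest located minimum, by 4.5 kcal/mol.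

Solvent comes last, with two solvents and two continuum models for each. Going from the gas phase to a conductor-like polarizable continuum model of acetonitrile at B3LYP-D3(BJ)/def2-SVP, in electronic energy, lowers the barrier, counted from the reactant at its lowest located minimum, by 1.2 kcal/mol. With the other model of that solvent, going from the gas phase to the SMD (solvation model based on density) continuum model of acetonitrile at B3LYP-D3(BJ)/def2-SVP, in electronic energy, moves the barrier, counted from the reactant at its lowest located minimum, by 0.4 kcal/mol: the two values count as about the same. For the second solvent, going from the gas phase to a conductor-like polarizable continuum model of toluene at B3LYP-D3(BJ)/def2-SVP, in electronic energy, moves the barrier, counted from the reactant at its lowest located minimum, by 0.6 kcal/mol: the two values count as about the same. With its other model, going from the gas phase to the SMD (solvation model based on density) continuum model of toluene at B3LYP-D3(BJ)/def2-SVP, in electronic energy, moves the barrier, counted from the reactant at its lowest located minimum, by 0.2 kcal/mol: the two values count as about the same.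

That leaves where the step leads. The step ends with a reaction energy of -12.7 kcal/mol between the minima at the two ends of the path, in electronic energy at ωB97M-V/def2-TZVP//B3LYP-D3(BJ)/def2-SVP in the gas phase. The calculation also gives a reaction energy of -12.3 kcal/mol between the reactant and the product, each at its lowest located minimum, in electronic energy at ωB97M-V/def2-TZVP//B3LYP-D3(BJ)/def2-SVP in the gas phase. The path also has a reaction energy of -8.6 kcal/mol between the minima at the two ends of the path, in electronic energy at B3LYP-D3(BJ)/def2-SVP in the gas phase. The blind forecast of -14.0 kcal/mol for the reaction energy in electronic energy between the reactant and the product, each at its lowest located minimum at ωB97M-V/def2-TZVP//B3LYP-D3(BJ)/def2-SVP in the gas phase came out 1.7 kcal/mol too low, which counts as a hit.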